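Read the drawing outward from the reacting atoms: `O=S(=O)(c1ccccc1)[N:9]=[N+:8]=[N-:4].C1[CH:7]=[CH:6]1>>O=S(=O)(c1ccccc1)[N:9]1[N:8]=[N:4][C@H:6]2C[C@@H:7]12`. On the left, N9 carries a sulfonyl group whose sulfur bears a phenyl ring. N8 stands in the middle of the three-nitrogen chain with a formal positive charge, and N4 ends the chain with a formal negative charge and no substituent. On the other side, C6 and C7 are the doubly bonded carbons of a three-membered ring. Each has one hydrogen, and both are joined to the ring's methylene carbon.

The step drawn here, read from left to right, is a 1,3-dipolar cycloaddition of an azide to an alkene.

Partner A is `[N-:4]=[N+:8]=[N:9]S(=O)(=O)c1ccccc1`, which bears N4, N8 and N9, and partner B is `[CH:6]1=[CH:7]C1`, which bears C6 and C7.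

Which bonds have to change? Two bonds form, N9-C7 and N4-C6, and none is drawn as breaking. C7-C6 drops to a single bond, and N9-N8 drops to a single bond. The product has a five-membered ring with three nitrogens, fused to the three-membered carbon ring.

How long are the new bonds at the saddle point? The optimised structure has N9-C7 at 2.24 Å and N4-C6 at 2.24 Å at the transition state. There the reacting atoms form a ring of five atoms.

How far has each bond come? A note on the scale: the bond orders are of Wiberg's kind, in the IAO basis and the charges are IAO charges, at B3LYP-D3(BJ)/def2-SVP. The new bonds show a bond order of 0.25 for N9-C7 at the transition state and a bond order of 0.28 for N4-C6, while the drawn double bonds show a bond order of 1.62 for C7-C6 and a bond order of 1.41 for N9-N8. On average the two forming bonds stand at 26% of their change in bond order, and N4-C6 and N9-C7 are about equally far along at the transition state.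

Where between reactant and product does this point lie? This is an early transition state, and along the path the bonds change in one stage.

Which partner gives electrons? In the calculation, partner B has given up 0.05 e of charge at the transition state, and partner A has taken up 0.05 e of charge at the transition state. Which orbital pairing is the narrower one? Here the gap from the HOMO of partner A to the LUMO of partner B at B3LYP-D3(BJ)/def2-SVP, 7.9 eV, is larger than the gap from the HOMO of partner B to the LUMO of partner A at B3LYP-D3(BJ)/def2-SVP, 4.7 eV.

What does it cost to bend each partner into shape? For the energies from here on, unless something else is named, barriers are counted from the separated molecules and given in free energy (harmonic, 1 atm), in the gas phase, at ωB97M-V/def2-TZVP//B3LYP-D3(BJ)/def2-SVP. The electronic distortion energy of partner A at B3LYP-D3(BJ)/def2-SVP in the gas phase, 18.0 kcal/mol, is larger than that of partner B, 4.7 kcal/mol. Set against this cost is an electronic interaction energy of -15.0 kcal/mol between the two distorted partners at the transition state at B3LYP-D3(BJ)/def2-SVP in the gas phase.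

How high is the step? The calculation gives a barrier of 26.8 kcal/mol above the separated molecules, in free energy (harmonic, 1 atm) at ωB97M-V/def2-TZVP//B3LYP-D3(BJ)/def2-SVP in the gas phase.

And where does the step end? It closes with a -37.3 kcal/mol reaction energy between the separate, relaxed molecules of the two sides, in free energy (harmonic, 1 atm) at ωB97M-V/def2-TZVP//B3LYP-D3(BJ)/def2-SVP in the gas phase.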